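The bonds to be made and broken are read from the labelled reaction `Fc1c(F)c(F)c([C:4]#[N+:5][S-:2])c(F)c1F.C[C:6]#[C:9]C=O>>C[c:6]1[s:2][n:5][c:4](-c2c(F)c(F)c(F)c(F)c2F)[c:9]1C=O`. The step drawn here, read from left to right, is a 1,3-dipolar cycloaddition of a nitrile sulfide to an alkyne. Two bonds form, C4-C9 and S2-C6, and no bond is broken outright. C4-N5 and C9-C6, each a triple bond in its reactant, remain as bonds in the product ring. The first partner is built on the chain of C4, N5 and S2. C4 is triple-bonded to N5, N5 bears a formal positive charge, and S2, bonded to N5 alone, bears a formal negative charge. C4 also carries a pentafluorophenyl group, a six-membered carbon ring with fluorine on five of its carbons and the sixth carbon bonded to C4. The second partner is an alkyne of four carbons. One end of its triple bond, C6, bears a methyl group; the other end, C9, bears a formyl group, the aldehyde function. Both partners thus have two unlike ends, and the drawn product pairs them in one particular way: the aryl-bearing C4 joins the formyl-bearing C9, and the terminal S2 joins the methyl-bearing C6. What is new in the product is a neutral five-membered ring of S2, N5, C4, C9 and C6, in which the formal charges of the nitrile sulfide are gone and the sulfur is bonded to both nitrogen and carbon. The geometries come from B3LYP-D3(BJ)/def2-SVP; the barriers, electronic energies in the gas phase, count from the separated molecules. Between M06-2X/def2-TZVP and ωB97M-V/def2-TZVP this step's barrier moves by -2.3 kcal/mol: from 8.0 kcal/mol to 5.7 kcal/mol. Its class, 298 steps computed alike, has a median of -1.8 kcal/mol for that change, with eight of ten from -2.5 kcal/mol to -1.2 kcal/mol: this step lies inside that span. In eight of ten or more of these steps the class's median, added to the barrier at M06-2X/def2-TZVP, gave the barrier at ωB97M-V/def2-TZVP to within 0.7 kcal/mol: on a next step of the class computed alike allow for that much. This step's own sum, 6.2 kcal/mol, misses its barrier at ωB97M-V/def2-TZVP by 0.5 kcal/mol: within the allowance.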